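The first thought on seeing the two structures concerns the bonds that have to form between them: `Cl[C:2]([CH:8]=[CH2:5])=[CH2:6].c1coc(C[CH:7]=[O:1])c1>>Cl[C:2]1=[CH:8][CH2:5][O:1][C@@H:7](Cc2ccco2)[CH2:6]1`. As drawn, from left to right, this step is a hetero-Diels-Alder reaction of a diene with a heterodienophile. Partner A is `[CH2:5]=[CH:8][C:2](=[CH2:6])Cl`, which bears C2, C5, C6 and C8, and partner B is `[O:1]=[CH:7]Cc1ccco1`, which bears O1 and C7. Reading the drawing, C6-C7 and C5-O1 form in this step, and the product is a six-membered ring holding O1, with the chlorine on C2 and the furylmethyl group on C7. In that ring C2-C8 rises to a double bond, while C6-C2, C8-C5 and C7-O1 each drop to a single bond.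

The forecaster judged that neither partner was strongly activated. It reasoned that an aldehyde carrying only an alkyl substituent would be a mild electrophile. The forecaster thought that the chlorine on C2 would withdraw inductively and donate only weakly, and that the diene would be no rich donor either. A carbonyl reacting without an acid or a strongly electron-poor substituent should be intrinsically demanding. The forecaster expected the loss of carbonyl pi bonding to be only partly repaid at the transition state. From this it concluded that the barrier would stand above that of a comparable all-carbon reaction. For the geometry, the forecaster argued that the electrophilic carbon C7 should bond to C6 in advance of the C5-O1 closure. The forecaster reasoned that C6 would be the nucleophilic terminus because the neighbouring C2 could stabilise developing positive character through the chlorine lone pair. The oxygen lone pair should only be beginning to engage C5. The forecaster pictured the C5-O1 distance at the transition state as noticeably longer than C6-C7. The forecaster concluded that the transition state would be central because the step should be exothermic with a demanding barrier and partly made bonds.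

The computed path comes next, and unless something else is named, barriers are counted from the separated molecules and given in electronic energy, in the gas phase, at ωB97M-V/def2-TZVP//B3LYP-D3(BJ)/def2-SVP. This step's numbers are for its exo transition state. Along this path, the path has a single stage. Between the frontier orbitals of the two partners, the gap from the HOMO of partner A to the LUMO of partner B at B3LYP-D3(BJ)/def2-SVP, 5.8 eV, is larger than the gap from the HOMO of partner B to the LUMO of partner A at B3LYP-D3(BJ)/def2-SVP, 4.9 eV. Reaching the saddle point costs energy in each partner and returns some between them: the 25.6 kcal/mol of electronic energy to distort partner A, the 15.6 kcal/mol of electronic energy to distort partner B and the electronic interaction energy of -23.2 kcal/mol between them add up to the barrier of 18.0 kcal/mol in electronic energy above the separated molecules at B3LYP-D3(BJ)/def2-SVP in the gas phase. The height also depends on the functional and the basis set: with the saddle point and the minima on both sides kept as optimised at B3LYP-D3(BJ)/def2-SVP, the barrier in electronic energy above the separated molecules in the gas phase comes to 18.0 kcal/mol at B3LYP-D3(BJ)/def2-SVP, 16.4 kcal/mol at B3LYP-D3(BJ)/6-31G(d), 21.3 kcal/mol at B3LYP-D3(BJ)/def2-TZVP, 24.1 kcal/mol at ωB97X-D/def2-TZVP and 23.2 kcal/mol at ωB97M-V/def2-TZVP. The blind forecast of 27.0 kcal/mol for the barrier in electronic energy above the separated molecules at ωB97M-V/def2-TZVP//B3LYP-D3(BJ)/def2-SVP in the gas phase turned out 3.8 kcal/mol too high. Between the two ends of the step lies a -30.8 kcal/mol reaction energy at ωB97M-V/def2-TZVP//B3LYP-D3(BJ)/def2-SVP in the gas phase, in electronic energy, between the separate, relaxed molecules of the two sides.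

The optimised saddle point has a C6-C7 distance of 2.03 Å at the transition state. The forecast of 2.03 Å for C6-C7 turned out exactly right, which counts as a hit. The same structure has a C5-O1 distance of 2.07 Å. The forecast of 2.32 Å for C5-O1 turned out 0.25 Å too long. The finished ring then holds a C6-C7 distance of 1.53 Å at the product end of the path and a C5-O1 distance of 1.41 Å.

For the electronic picture, the charges are IAO charges and the bond orders are of Wiberg's kind, in the IAO basis, at B3LYP-D3(BJ)/def2-SVP. The two new bonds stand at a C6-C7 bond order of 0.48 at the transition state and a C5-O1 bond order of 0.33. Among the bonds of the old framework, the saddle point has a C2-C8 bond order of 1.37 and a C7-O1 bond order of 1.45. Charge passes between the molecules: partner A has given up 0.21 e of charge at the transition state. The oxygen goes from -0.38 e on O1 at the reactant end of the path to -0.46 e on O1 at the transition state. As for progress along each new bond, C6-C7 has made 49% of its change in bond order, and C5-O1 has made 34% of its change in bond order. The two forming bonds have made 41% of their change in bond order on average. The blind forecast that the transition state would be central holds: the saddle point is central.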